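The forecaster thought at once of the five-membered ring and its two neighbouring carbonyl groups. The reaction in question is `CC(=O)O[C:3]1=[C:8](C#N)[C:6](=[O:10])[C:5](=[O:2])[O:7]1>>CC(=O)O[C:3]([C:8](C#N)=[C:6]=[O:10])=[O:7].[C-:5]#[O+:2]`. The step drawn here, read from left to right, is a loss of carbon monoxide from a furan-2,3-dione to an alpha-oxoketene. Reading the labels, O7 links C3 to C5 in the ring, C5 carries O2, C6 carries O10, C8 bears the cyano group and C3 the acetoxy group. Both ring bonds at C5, O7-C5 and C5-C6, break, so C5 leaves with O2 as carbon monoxide. O7-C3 rises to a double bond, C6-C8 rises to a double bond, C5-O2 rises to a triple bond, and C8-C3 drops to a single bond.

How high should the climb be? The forecaster reasoned that two adjacent carbonyl groups in the ring would leave the reactant high in energy from the start. It thought that the cyano group on C8 should pull electron density from the developing ketene. It reasoned that the acetoxy group on C3 should make the new carbonyl there cheap to form. The forecaster concluded that a ring of this kind would need moderate heating.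

Which bond should stretch further? The forecaster expected C5-C6 to be the more stretched of the two. It reasoned that a carbon-carbon bond beside two carbonyl groups should be weak, and that its cleavage would let the ketene pi system start to form. The forecaster expected O7-C5 to trail because O7 should still gain from partial bonding to the departing carbon.

What should the saddle point look like? The forecaster pictured both bonds considerably elongated. It pictured the ketene not yet linear and the departing diatomic not yet free. To the forecaster that meant a central transition state.

How far does O7-C5 stretch in the calculation? The ring starts out with O7-C5 measuring 1.42 Å at the reactant end of the path. The saddle point has a single imaginary frequency of 232i cm-1, with O7-C5 measuring 2.17 Å at the transition state. The forecast of 1.80 Å for O7-C5 proved 0.37 Å too short.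

And C5-C6? Here the optimised structures show C5-C6 measuring 1.56 Å at the reactant end of the path and then C5-C6 measuring 2.03 Å at the transition state. The forecast of 2.10 Å for C5-C6 proved 0.07 Å too long, which counts as a hit. But the forecast that C5-C6 would be the more stretched bond, with O7-C5 trailing, does not hold.

How much of each bond is left at that point? By bond order is meant the Wiberg bond order in the IAO basis, by charge the IAO charge, at B3LYP-D3(BJ)/def2-SVP. The bond order of C5-C6 at the transition state, 0.39, is larger than that of O7-C5, 0.18. O7-C5 has covered 81% of the way to its product bond order at the transition state, and C5-C6 has covered 55% of the way to its product bond order. On average the two breaking bonds stand at 68% of their change in bond order. The blind forecast that the transition state would be central does not hold: the transition state is late. Which of the two moves on sooner along the path? Along the path O7-C5 changes before C5-C6, and the path runs in one stage.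

What does the rest of the skeleton do at that point? The chain from O7 through C3 and C8 to C6 shows a bond order of 1.66 for O7-C3 at the transition state, a bond order of 1.09 for C8-C3 and a bond order of 1.36 for C6-C8. The departing fragment has a bond order of 2.45 for C5-O2.

Which motion carries the system across? Of the stretching of the two breaking bonds in the imaginary mode, C5-C6 makes up 75%.

Where does the charge move? The path pairs O7 with a charge of -0.30 e at the reactant end of the path with O7 with a charge of -0.40 e at the transition state. For the carbon that leaves, the pairing is C5 with a charge of 0.47 e at the reactant end of the path and C5 with a charge of 0.31 e at the transition state.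

How high is the climb, then? Unless the sentence names something else, read every energy as free energy (harmonic, 1 atm) at ωB97M-V/def2-TZVP on geometries from B3LYP-D3(BJ)/def2-SVP in the gas phase and every barrier as measured from the reactant at its lowest located minimum. Between the two sides the calculation has a reaction energy of -8.3 kcal/mol at ωB97M-V/def2-TZVP//B3LYP-D3(BJ)/def2-SVP in the gas phase, in free energy (harmonic, 1 atm), between the separate, relaxed molecules of the two sides. Keeping the structures of the saddle point and of the minima on both sides as B3LYP-D3(BJ)/def2-SVP gave them, the barrier in free energy (harmonic, 1 atm) above the reactant at its lowest located minimum in the gas phase is 16.2 kcal/mol at B3LYP-D3(BJ)/def2-SVP, 15.2 kcal/mol at B3LYP/6-31G(d), 14.8 kcal/mol at B3LYP-D3(BJ)/6-31G(d), 20.0 kcal/mol at PBE0-D3(BJ)/def2-TZVP and 15.1 kcal/mol at ωB97M-V/def2-TZVP. The blind forecast of 31.0 kcal/mol for the barrier in free energy (harmonic, 1 atm) above the reactant at its lowest located minimum at ωB97M-V/def2-TZVP//B3LYP-D3(BJ)/def2-SVP in the gas phase proved 15.9 kcal/mol too high.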